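`CC(C)/[CH:5]=[S+:9]/[O-:3].C[C:2]#[CH:1]`

One group changes, and only one. The methyl group on C2 of the alkyne `C#CC` becomes a trifluoromethyl group in `C#CC(F)(F)F`, and the partner `CC(C)/C=[S+]/[O-]` stays as it is. I will call these the methyl member and the trifluoromethyl member.

I read the reacting atoms off the labels: `CC(C)/[CH:5]=[S+:9]/[O-:3].C[C:2]#[CH:1]>>CC(C)[C@@H:5]1[S:9][O:3][CH:1]=[C:2]1C`. Two new bonds form, C5-C2 and O3-C1, and a five-membered ring closes. The group sits directly on C2, an atom that takes on a new bond. That settles where the change stands. Now I ask what it does. How high is each barrier? How long is each new bond at the transition state? Where does the charge sit?

I start with the energy, and I fix the convention: barriers are counted from the separated molecules; unless something else is named they are given in electronic energy, in the gas phase, at ωB97M-V/def2-TZVP//B3LYP-D3(BJ)/def2-SVP. In the calculation, from the methyl member to the trifluoromethyl member the barrier in electronic energy above the separated molecules at ωB97M-V/def2-TZVP//B3LYP-D3(BJ)/def2-SVP in the gas phase goes down by 8.3 kcal/mol, from 24.5 kcal/mol to 16.2 kcal/mol.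

Next I look at the two transition states. One note on what I use there: charges are IAO charges and bond orders are Wiberg bond orders in the IAO basis, at B3LYP-D3(BJ)/def2-SVP. The group stands on C2, so I take C5-C2 now. In the optimised structures, C5-C2 at the transition state of the methyl member, 2.27 Å, is shorter than that bond at the transition state of the trifluoromethyl member, 2.35 Å. I move to the other new bond, O3-C1. There, O3-C1 at the transition state of the trifluoromethyl member, 2.03 Å, is shorter than that bond at the transition state of the methyl member, 2.10 Å.

How evenly do the two bonds change within each member? At the transition state of the methyl member, C5-C2 and O3-C1 are about equally far along. Then the second member: at the transition state of the trifluoromethyl member, O3-C1 and C5-C2 are about equally far along. Where on the path do these points stand? Computed, the transition state is early in both members.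

Now the charges, beginning at C2, the atom that carries the group: the charge on C2 at the transition state of the trifluoromethyl member, -0.18 e, is more negative than that at the transition state of the methyl member, -0.07 e. I check the sulfur partner next, and there the two members are about the same in the charge on C5 and the charge on O3, all at the transition state.

Where does the step end? For the finished step, the reaction energy in electronic energy between the separate, relaxed molecules of the two sides at ωB97M-V/def2-TZVP//B3LYP-D3(BJ)/def2-SVP in the gas phase for the methyl member, -50.9 kcal/mol, is higher than that for the trifluoromethyl member, -61.2 kcal/mol. I look at the barriers once more, with the energies taken at the geometry step: the barrier in electronic energy above the separated molecules at B3LYP-D3(BJ)/def2-SVP in the gas phase for the methyl member, 13.8 kcal/mol, is higher than that for the trifluoromethyl member, 5.0 kcal/mol.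

One atom is left, C1, the alkyne carbon that meets oxygen: the charge on C1 at the transition state of the methyl member, -0.13 e, is more negative than that at the transition state of the trifluoromethyl member, -0.06 e.

Does the charge on C1 at the transition state go along with the barrier in this pair?

In this pair the lower barrier in electronic energy above the separated molecules at ωB97M-V/def2-TZVP//B3LYP-D3(BJ)/def2-SVP in the gas phase goes with the less negative charge on C1 at the transition state.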